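`C=C[C:4]#[N+:3][O-:1].CC/[CH:2]=[CH:7]/C=O`

Two bonds have to be made here: C4-C7 forms and O1-C2 forms, while in the same step C4-N3 drops to a double bond and C7-C2 drops to a single bond; no bond is broken outright. One partner is the nitrile oxide `C=C[C:4]#[N+:3][O-:1]`. As drawn, C4 is triple-bonded to N3 and N3 is singly bonded to O1, with a formal positive charge on N3 and a formal negative charge on O1. C4 also carries a vinyl group, whose own carbon-carbon double bond stands unchanged on both sides of the arrow. The other partner is the enal `CC/[CH:2]=[CH:7]/C=O`, whose (E) double bond joins C2 and C7. C2 is the beta carbon of the enal and bears an ethyl group and one hydrogen. C7 is the alpha carbon and bears the formyl group and one hydrogen. The carbon-oxygen double bond of that formyl group is also drawn unchanged. The product is `C=C[C:4]1=[N:3][O:1][C@H:2](CC)[C@H:7]1C=O`, neutral as drawn, with both formal charges gone, and it carries a five-membered ring. Going round that ring from C4, one meets N3, O1, C2 and C7, and C7 is joined back to C4. The vinyl group ends up on C4, the ring carbon joined to N3. The formyl group ends up on C7, the ring carbon joined to C4. The ethyl group ends up on C2, the ring carbon joined to O1. C2 and C7 each keep one hydrogen, and both are drawn as stereocentres with a defined configuration.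

For this reaction's class there is a card, counted over 40 reactions that we computed ourselves; as drawn, each is a 1,3-dipolar cycloaddition of a nitrile oxide to an alkene, and each has a path that joins its two ends; all of them pair a nitrile oxide with an (E)-1,2-disubstituted alkene, come from parent structures in which the group on the nitrile oxide's carbon and the (E) group on the beta carbon of the enal are varied, and have 9 to 11 non-hydrogen atoms in all. A barrier counts from the separated molecules; all energies are electronic, at ωB97M-V/def2-TZVP//B3LYP-D3(BJ)/def2-SVP in the gas phase. The card's median barrier is 11.9 kcal/mol, and eight of ten of its barriers lie between 8.7 kcal/mol and 16.8 kcal/mol. How far such an estimate carries, the members show: left out in turn and given the median of the others, they are missed by 2.6 kcal/mol on the mean; for 45% of them the estimate lies within two kcal/mol. This reaction's own estimate, made without it, is 11.9 kcal/mol. The calculation gives a barrier of 10.7 kcal/mol. That lies inside the span of the card's middle eight tenths. The estimate came out 1.2 kcal/mol too high, a miss smaller than the card's mean error of 2.6 kcal/mol. At the saddle point, for C4-C7 the card's middle eight tenths run from 2.07 Å to 2.26 Å, the card's estimate is 2.17 Å, the calculated length 2.21 Å; for O1-C2 the card's middle eight tenths run from 2.21 Å to 2.47 Å, the card's estimate is 2.35 Å, the calculated length 2.23 Å. Judged by how far the bond changes have come, the transition state is early.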